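`C[C:9]1=[CH:3][CH:7]=[C:4](c2ccc(Cl)cc2)[CH2:6][S:8](=O)(=O)[CH2:1]1`

A: Start at the sulfur. S8 carries two oxygens and is bonded to two methylene carbons, C1 and C6, in a seven-membered ring.

B: And the neighbours of those carbons?

A: C1 is bonded to C9, which bears the methyl group. C6 is bonded to C4, which bears the chlorophenyl group. As drawn, the reaction is `C[C:9]1=[CH:3][CH:7]=[C:4](c2ccc(Cl)cc2)[CH2:6][S:8](=O)(=O)[CH2:1]1>>C[C:9](/[CH:3]=[CH:7]\[C:4](c1ccc(Cl)cc1)=[CH2:6])=[CH2:1].O=[S:8]=O`.

B: Which bonds change?

A: C6-S8 and C1-S8 break. C6-C4, C7-C3 and C9-C1 each rise to a double bond, and C4-C7 and C3-C9 each drop to a single bond.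

B: What class of step is that?

A: The step drawn here, read from left to right, is a cheletropic loss of sulfur dioxide from a 2,7-dihydrothiepine 1,1-dioxide to a hexa-1,3,5-triene whose middle double bond is cis along the chain.

B: Two questions stay open. How high is the barrier, and how far does that number differ from level to level? Where were the structures themselves optimised?

A: The saddle point and the minima on both sides were optimised at B3LYP-D3(BJ)/def2-SVP in the gas phase. Every other level is a single point on those geometries.

B: Begin at the level of the geometries, then.

A: Barriers are counted from the reactant at its lowest located minimum; unless something else is named they are given in electronic energy, in the gas phase, at B3LYP-D3(BJ)/def2-SVP. The step costs a 23.2 kcal/mol barrier in electronic energy above the reactant at its lowest located minimum at B3LYP-D3(BJ)/def2-SVP in the gas phase. The overall change carries a 22.3 kcal/mol reaction energy in electronic energy between the separate, relaxed molecules of the two sides at B3LYP-D3(BJ)/def2-SVP in the gas phase.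

B: What does the saddle point cost at B3LYP-D3(BJ)/def2-TZVP, which differs in its basis set alone?

A: The calculation has a 27.4 kcal/mol barrier in electronic energy above the reactant at its lowest located minimum at B3LYP-D3(BJ)/def2-TZVP//B3LYP-D3(BJ)/def2-SVP in the gas phase. Set against B3LYP-D3(BJ)/def2-SVP, B3LYP-D3(BJ)/def2-TZVP//B3LYP-D3(BJ)/def2-SVP raises the barrier, counted from the reactant at its lowest located minimum, by 4.2 kcal/mol, both in electronic energy in the gas phase. For the overall change it has a 24.1 kcal/mol reaction energy in electronic energy between the separate, relaxed molecules of the two sides at B3LYP-D3(BJ)/def2-TZVP//B3LYP-D3(BJ)/def2-SVP in the gas phase.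

B: How high is the barrier with M06-2X/6-31G(d), and then with M06-2X/6-311+G(d,p)?

A: Take the first of the pair. The step costs a 35.0 kcal/mol barrier in electronic energy above the reactant at its lowest located minimum at M06-2X/6-31G(d)//B3LYP-D3(BJ)/def2-SVP in the gas phase. Set against B3LYP-D3(BJ)/def2-SVP, M06-2X/6-31G(d)//B3LYP-D3(BJ)/def2-SVP raises the barrier, counted from the reactant at its lowest located minimum, by 11.8 kcal/mol, both in electronic energy in the gas phase. The overall change carries a 27.4 kcal/mol reaction energy in electronic energy between the separate, relaxed molecules of the two sides at M06-2X/6-31G(d)//B3LYP-D3(BJ)/def2-SVP in the gas phase.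

B: And the second?

A: Here the step costs a 33.4 kcal/mol barrier in electronic energy above the reactant at its lowest located minimum at M06-2X/6-311+G(d,p)//B3LYP-D3(BJ)/def2-SVP in the gas phase. Set against B3LYP-D3(BJ)/def2-SVP, M06-2X/6-311+G(d,p)//B3LYP-D3(BJ)/def2-SVP raises the barrier, counted from the reactant at its lowest located minimum, by 10.2 kcal/mol, both in electronic energy in the gas phase. The overall change carries a 25.3 kcal/mol reaction energy in electronic energy between the separate, relaxed molecules of the two sides at M06-2X/6-311+G(d,p)//B3LYP-D3(BJ)/def2-SVP in the gas phase.

B: Two names remain. What does PBE0-D3(BJ)/def2-SVP give?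

A: The saddle point stands at a 31.7 kcal/mol barrier in electronic energy above the reactant at its lowest located minimum at PBE0-D3(BJ)/def2-SVP//B3LYP-D3(BJ)/def2-SVP in the gas phase. Set against B3LYP-D3(BJ)/def2-SVP, PBE0-D3(BJ)/def2-SVP//B3LYP-D3(BJ)/def2-SVP raises the barrier, counted from the reactant at its lowest located minimum, by 8.5 kcal/mol, both in electronic energy in the gas phase. The overall change carries a 33.3 kcal/mol reaction energy in electronic energy between the separate, relaxed molecules of the two sides at PBE0-D3(BJ)/def2-SVP//B3LYP-D3(BJ)/def2-SVP in the gas phase.

B: And what does ωB97X-D/def2-TZVP give?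

A: The saddle point stands at a 38.3 kcal/mol barrier in electronic energy above the reactant at its lowest located minimum at ωB97X-D/def2-TZVP//B3LYP-D3(BJ)/def2-SVP in the gas phase. Set against B3LYP-D3(BJ)/def2-SVP, ωB97X-D/def2-TZVP//B3LYP-D3(BJ)/def2-SVP raises the barrier, counted from the reactant at its lowest located minimum, by 15.1 kcal/mol, both in electronic energy in the gas phase. The overall change carries a 26.7 kcal/mol reaction energy in electronic energy between the separate, relaxed molecules of the two sides at ωB97X-D/def2-TZVP//B3LYP-D3(BJ)/def2-SVP in the gas phase.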